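Question: which bonds must the step `Fc1ccc([C:6]#[CH:2])cc1.C[BH:9]C>>C[B:9](C)[C:6](c1ccc(F)cc1)=[CH2:2]` make and break, and what stands at its reacting atoms?

The step drawn here, read from left to right, is a hydroboration of an alkyne by a free monomeric borane, boron and hydrogen adding to one side over four centres.

C6-B9 and C2-H9 are the new bonds on the product side, and B9-H9 is gone from it. H9 passes from B9 to C2. The left side holds two molecules. One is para-fluorophenylacetylene, a benzene ring with a fluorine on one carbon and the alkyne on the carbon opposite; C6 is the alkyne carbon joined to the ring, and C2 is the terminal alkyne carbon, carrying one hydrogen. The other is dimethylborane, in which B9 bears two methyl groups and H9. The right side holds one molecule, an alkene. C6-C2, a triple bond on the left, is a double bond in this alkene. C6 carries the fluorophenyl ring and B9. C2 is a methylene end, carrying the former H9 and the hydrogen it already held in the alkyne. B9 carries two methyl groups and C6.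

The geometries come from B3LYP-D3(BJ)/def2-SVP and stay the same at both levels; the energies are electronic, in the gas phase; reaction energies are differences between the separate, relaxed molecules of the two sides. This step's reaction energy reads -50.6 kcal/mol at B3LYP-D3(BJ)/def2-SVP and -48.2 kcal/mol at ωB97M-V/def2-TZVP; the shift is +2.4 kcal/mol. Among the 104 steps counted for this class, the same change of level shifts the reaction energy by +3.6 kcal/mol in the median, by +2.8 kcal/mol to +4.4 kcal/mol in eight of ten; among those counted, this step lies under that span. For a further step in this class, add 3.6 kcal/mol to its reaction energy at B3LYP-D3(BJ)/def2-SVP to estimate the one at ωB97M-V/def2-TZVP, allowing 0.8 kcal/mol, as far as that span reaches from the median; that margin is on the change of level alone. This step by the rule: -50.6 kcal/mol plus 3.6 kcal/mol comes to -47.0 kcal/mol; the value computed at ωB97M-V/def2-TZVP is -48.2 kcal/mol, 1.2 kcal/mol away, outside the margin.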